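Let us start with what is drawn. In `c1ccc([CH:4]=[N+:3]=[N-:2])cc1` the carbon C4 carries a phenyl ring and one hydrogen, and it is joined to N3, which is joined to the end nitrogen N2. In `CS[CH:9]=[CH2:5]` the carbon C9 carries the methylthio group, and C5 is a plain methylene end. Two new bonds are needed: C4-C9 forms and N2-C5 forms. That closes a ring of five atoms, and we arrive at `CS[C@H:9]1[C@H:4](c2ccccc2)[N:3]=[N:2][CH2:5]1`, with phenyl and methylthio on neighbouring ring carbons.

How high should the climb be? The forecaster reasoned that both partners are rich in electrons and would therefore be mismatched. It reasoned that the sulfur group should still help the alkene somewhat. The forecaster thought that the phenyl conjugation would be partly given up on the way, at some extra cost. For the reaction energy the forecaster argued that trading two pi bonds for two sigma bonds should release a good deal of energy, and that the lost conjugation of the diazo unit and the phenyl ring should take some of it back.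

Now we need a convention: what follows is electronic energy at ωB97M-V/def2-TZVP on geometries from B3LYP-D3(BJ)/def2-SVP in the gas phase wherever nothing else is named, with each barrier counted from the separated molecules. For the saddle point the calculation gives a barrier of 18.8 kcal/mol in electronic energy above the separated molecules at ωB97M-V/def2-TZVP//B3LYP-D3(BJ)/def2-SVP in the gas phase. The blind forecast of 14.0 kcal/mol for the barrier in electronic energy above the separated molecules at ωB97M-V/def2-TZVP//B3LYP-D3(BJ)/def2-SVP in the gas phase came out 4.8 kcal/mol too low. For the whole step the calculation gives a reaction energy of -34.3 kcal/mol in electronic energy between the separate, relaxed molecules of the two sides at ωB97M-V/def2-TZVP//B3LYP-D3(BJ)/def2-SVP in the gas phase, and the blind forecast of -38.0 kcal/mol for the reaction energy in electronic energy between the separate, relaxed molecules of the two sides at ωB97M-V/def2-TZVP//B3LYP-D3(BJ)/def2-SVP in the gas phase came out 3.7 kcal/mol too low.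

The same saddle point carries other numbers. By the calculation, going from electronic energy to electronic energy with zero-point energy raises the barrier by 1.2 kcal/mol. Next, going from electronic energy to enthalpy moves the barrier by 0.7 kcal/mol, which counts as about the same. With free energy the calculation gives a barrier of 32.0 kcal/mol in free energy (harmonic, 1 atm) above the separated molecules at ωB97M-V/def2-TZVP//B3LYP-D3(BJ)/def2-SVP in the gas phase. The standard state of a free energy for dissolved species is a fixed concentration of one mole per litre, where the gas convention fixes a pressure. In that standard state the calculation gives a barrier of 30.1 kcal/mol in free energy (harmonic, 1 M) above the separated molecules at ωB97M-V/def2-TZVP//B3LYP-D3(BJ)/def2-SVP in the gas phase. With the other treatment of the low modes we get a barrier of 31.4 kcal/mol in free energy (low modes after Grimme, 1 M) above the separated molecules at ωB97M-V/def2-TZVP//B3LYP-D3(BJ)/def2-SVP in the gas phase.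

Finally, from where do we count? The two partners can form a complex, and from there the calculation gives a barrier of 23.7 kcal/mol in electronic energy above the complex of the two partners at ωB97M-V/def2-TZVP//B3LYP-D3(BJ)/def2-SVP in the gas phase.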